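How high is the barrier for `C[N-:9][N+:2]#[C:1]c1ccccc1.CO[C:8]#[CH:4]>>CO[c:8]1[c:1](-c2ccccc2)[n:2][n:9](C)[cH:4]1`, and what does the transition state look like?

The forecaster pictured a dipole adding across the triple bond of the alkyne to close a five-membered ring. The step drawn here, read from left to right, is a 1,3-dipolar cycloaddition of a nitrile imine to an alkyne. Partner A is `C[N-:9][N+:2]#[C:1]c1ccccc1`, which bears C1, N2 and N9, and partner B is `[CH:4]#[C:8]OC`, which bears C4 and C8.

Let us read the drawing slowly, because everything else starts from it. C1 bears the phenyl group and N9 bears the methyl group. N2 stands between them and carries the formal positive charge, while N9 carries the formal negative one. In the other molecule, C8 bears the methoxy group and C4 bears the hydrogen. Two bonds must form, C1-C8 and N9-C4, so a ring closes that holds C1, N2, N9, C4 and C8.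

Now follow the forecaster's reasoning, which used the structures and nothing from the calculation. The forecaster reasoned that the methoxy group would make the terminal carbon C4 the nucleophilic end of partner B. In partner A it expected C1 to be the electrophilic terminus and N9 the nucleophilic one. The forecaster concluded that joining N9 to C4 would pair two nucleophilic ends. That mismatch should lift the barrier above that of a well-matched pairing. The forecaster also reasoned that a reactive dipole and an activated alkyne should soften that cost.

The forecaster then turned to the geometry. It reasoned that the opposed pulls of the two ends should keep the forming bonds close in length. It expected C1-C8 to be slightly the shorter of the two, since it took C1 and C8 to be the more orbital-rich centres, probably mistakenly in the case of C8, as the methoxy group puts the alkyne's larger HOMO coefficient on C4. The forecaster expected the exothermic formation of an aromatic ring to place the transition state early.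

With those expectations written down, we can open the calculation and take one thing at a time. Geometry comes first, and the energy comes at the end.

The path has a single stage, and the structure at its top has a single imaginary frequency of 314i cm-1. C1-C8 makes up 58% of the stretching of the two forming bonds in the imaginary mode, while N9-C4 makes up 42% of the stretching of the two forming bonds in the imaginary mode.

Next, look at the two contacts themselves. The optimised saddle point has C1-C8 measuring 2.35 Å at the transition state, and the forecast of 2.25 Å for C1-C8 turned out 0.10 Å too short, which counts as a hit. At the other end of the dipole, the saddle point has N9-C4 measuring 2.48 Å. The forecast of 2.35 Å for N9-C4 turned out 0.13 Å too short, which counts as a hit. For comparison, the finished ring has C1-C8 measuring 1.43 Å at the product end of the path and N9-C4 measuring 1.37 Å.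

Lengths are one measure, and bond orders give us another. The charges are IAO charges and the bond orders are of Wiberg's kind, in the IAO basis, at B3LYP-D3(BJ)/def2-SVP. Read that way, the saddle point shows a bond order of 0.20 for C1-C8 at the transition state and a bond order of 0.17 for N9-C4. The bonds already present in the two partners carry a bond order of 1.49 for N2-N9, a bond order of 2.03 for C1-N2 and a bond order of 2.55 for C8-C4.

That brings us to the second half of your question, the look of the transition state. C1-C8 has made 16% of its change in bond order, and N9-C4 has made 14% of its change in bond order. The two forming bonds have made 15% of their change in bond order on average, and at the transition state, C1-C8 and N9-C4 are about equally far along. The blind forecast that the transition state would be early holds: the transition state is early.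

Charge moves between the partners as well: partner A has given up 0.08 e of charge at the transition state, and partner B has taken up 0.08 e of charge at the transition state.

The frontier orbitals are worth a look before the energies. For the dipole, the calculation places the HOMO of partner A at -5.8 eV at B3LYP-D3(BJ)/def2-SVP and the LUMO of partner A at -1.4 eV at B3LYP-D3(BJ)/def2-SVP. On the alkyne side stand the HOMO of partner B at -6.6 eV at B3LYP-D3(BJ)/def2-SVP and the LUMO of partner B at 1.3 eV at B3LYP-D3(BJ)/def2-SVP. The gap from the HOMO of partner A to the LUMO of partner B at B3LYP-D3(BJ)/def2-SVP, 7.2 eV, is larger than the gap from the HOMO of partner B to the LUMO of partner A at B3LYP-D3(BJ)/def2-SVP, 5.2 eV.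

Finally we come to the energies. Energies are given in electronic energy at ωB97M-V/def2-TZVP//B3LYP-D3(BJ)/def2-SVP in the gas phase and a barrier is counted from the complex of the two partners, unless something else is named. The whole step comes with a -111.7 kcal/mol reaction energy in electronic energy between the minima at the two ends of the path at ωB97M-V/def2-TZVP//B3LYP-D3(BJ)/def2-SVP in the gas phase. For the height you asked about, the calculation arrives at a barrier that comes to 12.8 kcal/mol in electronic energy above the complex of the two partners at ωB97M-V/def2-TZVP//B3LYP-D3(BJ)/def2-SVP in the gas phase. The blind forecast of 14.0 kcal/mol for the barrier in electronic energy above the complex of the two partners at ωB97M-V/def2-TZVP//B3LYP-D3(BJ)/def2-SVP in the gas phase turned out 1.2 kcal/mol too high, which counts as a hit.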